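`N#Cc1ccc([N:9]=[N+:7]=[N-:3])cc1.N#C[C:5](C#N)=[CH2:6]`

Two cyano groups sit on C5 of the alkene, next to a bare methylene end at C6, and the azide nitrogen N9 carries a benzene ring with a cyano group para to it. The drawing in full: `N#Cc1ccc([N:9]=[N+:7]=[N-:3])cc1.N#C[C:5](C#N)=[CH2:6]>>N#Cc1ccc([N:9]2[N:7]=[N:3][CH2:6][C:5]2(C#N)C#N)cc1`. N9-C5 and N3-C6 are the two new bonds, and C5-C6 drops to a single bond. The product is drawn with one new five-membered ring. The step drawn here, read from left to right, is a 1,3-dipolar cycloaddition of an azide to an alkene.

The forecaster reasoned that the azide should do the attacking and the alkene should take the attack. The forecaster reasoned that the cyano group on the ring should make the azide a weaker attacker and raise the barrier somewhat. The forecaster judged that the two cyano groups on the alkene should count for more and keep the barrier down. It reasoned that the step should run clearly downhill because two new single bonds would replace a carbon-carbon pi bond and a nitrogen-nitrogen pi bond.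

Now for the numbers. The level is ωB97M-V/def2-TZVP//B3LYP-D3(BJ)/def2-SVP in the gas phase, the energies are given in electronic energy and a barrier is counted from the separated molecules, unless something else is named. The calculation arrives at a barrier of 19.2 kcal/mol at ωB97M-V/def2-TZVP//B3LYP-D3(BJ)/def2-SVP in the gas phase, in electronic energy, above the separated molecules. The blind forecast of 14.0 kcal/mol for the barrier in electronic energy above the separated molecules at ωB97M-V/def2-TZVP//B3LYP-D3(BJ)/def2-SVP in the gas phase lies 5.2 kcal/mol under the calculated value.

Next comes the kind of energy. Zero-point energy brings in a barrier of 20.0 kcal/mol at ωB97M-V/def2-TZVP//B3LYP-D3(BJ)/def2-SVP in the gas phase, in electronic energy with zero-point energy, above the separated molecules. Enthalpy comes to a barrier of 19.6 kcal/mol at ωB97M-V/def2-TZVP//B3LYP-D3(BJ)/def2-SVP in the gas phase, in enthalpy, above the separated molecules. Free energy comes to a barrier of 32.1 kcal/mol at ωB97M-V/def2-TZVP//B3LYP-D3(BJ)/def2-SVP in the gas phase, in free energy (harmonic, 1 atm), above the separated molecules. The low-mode treatment shows a barrier of 33.3 kcal/mol at ωB97M-V/def2-TZVP//B3LYP-D3(BJ)/def2-SVP in the gas phase, in free energy (low modes after Grimme, 1 atm), above the separated molecules. For dissolved molecules, the standard state of a free energy is the fixed reference concentration at which each species is taken to stand. On a molar footing the harmonic count shows a barrier of 30.2 kcal/mol at ωB97M-V/def2-TZVP//B3LYP-D3(BJ)/def2-SVP in the gas phase, in free energy (harmonic, 1 M), above the separated molecules. The low-mode count on that footing shows a barrier of 31.4 kcal/mol at ωB97M-V/def2-TZVP//B3LYP-D3(BJ)/def2-SVP in the gas phase, in free energy (low modes after Grimme, 1 M), above the separated molecules.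

The count can also start somewhere else, at the complex that the two molecules form on meeting. From that point the climb is a barrier of 24.2 kcal/mol at ωB97M-V/def2-TZVP//B3LYP-D3(BJ)/def2-SVP in the gas phase, in electronic energy, above the complex of the two partners. The same start in free energy gives a barrier of 27.1 kcal/mol at ωB97M-V/def2-TZVP//B3LYP-D3(BJ)/def2-SVP in the gas phase, in free energy (harmonic, 1 atm), above the complex of the two partners. Those are two zeros for one saddle point. For the distance between them, counted from the complex of the two partners the barrier in electronic energy at B3LYP-D3(BJ)/def2-SVP in the gas phase is 6.9 kcal/mol higher than counted from the separated molecules. The depth of the complex is no sharp number here: in a double-zeta basis close partners borrow each other's basis functions, and that lowers both the complex and the transition state by a few kcal/mol against the separated molecules.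

That leaves the question of where the step leads. The step has a reaction energy of -19.6 kcal/mol at ωB97M-V/def2-TZVP//B3LYP-D3(BJ)/def2-SVP in the gas phase, in electronic energy, between the separate, relaxed molecules of the two sides. The blind forecast of -28.0 kcal/mol for the reaction energy in electronic energy between the separate, relaxed molecules of the two sides at ωB97M-V/def2-TZVP//B3LYP-D3(BJ)/def2-SVP in the gas phase lies 8.4 kcal/mol under the calculated value. The path has a reaction energy of -14.6 kcal/mol at ωB97M-V/def2-TZVP//B3LYP-D3(BJ)/def2-SVP in the gas phase, in electronic energy, between the minima at the two ends of the path. The same path also has a reaction energy of -8.9 kcal/mol at B3LYP-D3(BJ)/def2-SVP in the gas phase, in electronic energy, between the minima at the two ends of the path.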